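Exam question: trace the following step along its path, from the reactant end to the product end, and state its barrier: `C/[N:2]=[N+:6](\C)[N-:8]C(=O)C(F)(F)F.C1CC1[C:3]#[CH:9]>>C[N:2]1[N:6](C)[N:8](C(=O)C(F)(F)F)[CH:9]=[C:3]1C1CC1`.

Two bonds have to be made, N2-C3 and N8-C9, and no bond is drawn as breaking. N2-N6, double in `C/[N:2]=[N+:6](\C)[N-:8]C(=O)C(F)(F)F`, drops to a single bond in `C[N:2]1[C:3](C2CC2)=[CH:9][N:8](C(=O)C(F)(F)F)[N:6]1C`. C3-C9 is drawn triple in `[CH:9]#[C:3]C1CC1` and double in the product. On the left side stand two molecules, on the right side one. In the three-nitrogen chain, N2 and N6 each carry a methyl group. N6 carries the formal positive charge, and N8 carries the formal negative charge and the trifluoroacetyl group. In the alkyne, C3 bears the cyclopropyl ring and C9 bears a hydrogen. N2 and N8 are the two ends of the chain, and C3 and C9 are the two ends of the triple bond, so N2 joins C3 and N8 joins C9. N6 gains no new bond; it stays joined to N2 and N8 and keeps its methyl group. The cyclopropyl ring stays on C3 and the trifluoroacetyl group stays on N8. Read from the drawing, the charges on N6 and N8 are gone in the product. The product holds a five-membered ring.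

The step drawn here, read from left to right, is a 1,3-dipolar cycloaddition of an azimine to an alkyne.

For the numbers below, energies are given in electronic energy at B3LYP-D3(BJ)/def2-SVP in the gas phase, unless something else is named, and a barrier is counted from the complex of the two partners. For the bonds, the charges are IAO charges and the bond orders are of Wiberg's kind, in the IAO basis.

Begin with the distances N2-C3 and N8-C9 on the way up. At 25% of the stretch of the path in which the bonds change the electronic energy at B3LYP-D3(BJ)/def2-SVP in the gas phase is 16.0 kcal/mol above the complex of the two partners, with N2-C3 at 2.34 Å (bond order 0.17), N8-C9 at 2.34 Å (0.16).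

Where does the transition state lie? The transition state lies at 40% of the stretch of the path in which the bonds change.

How high is the barrier? In the calculation the step has a barrier of 18.3 kcal/mol in electronic energy above the complex of the two partners at B3LYP-D3(BJ)/def2-SVP in the gas phase. Beside it stands a barrier of 21.5 kcal/mol in electronic energy above the complex of the two partners at ωB97M-V/def2-TZVP//B3LYP-D3(BJ)/def2-SVP in the gas phase.

Which of the bonds N2-C3 and N8-C9 has come further at the transition state? At the transition state, N2-C3 and N8-C9 are about equally far along.

How far have the two forming bonds come there? The two forming bonds have made 30% of their change in bond order at the transition state, on average: by that measure (under 40% early, over 60% late) it is early; where it lies on the way, in per cent of the stretch, is another measure.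

Do N2-C3 and N8-C9 change together or one after the other along the path? Along the path N2-C3 and N8-C9 change together. The path has a single stage.

Where on the path is each of N2-C3 and N8-C9 half changed? N2-C3 is half changed at 55% of the stretch of the path in which the bonds change, and N8-C9 is half changed at 55% of that stretch.

Next look again at N2-C3 and N8-C9. At 74% of the stretch of the path in which the bonds change the electronic energy at B3LYP-D3(BJ)/def2-SVP in the gas phase is 4.2 kcal/mol below the complex of the two partners, with N2-C3 at 1.70 Å (bond order 0.85), N8-C9 at 1.77 Å (0.77). The point at 74% of that stretch is not the path's end: its energy stands 42.2 kcal/mol above the minimum at the product end of the path. The calculation gives a reaction energy of -46.4 kcal/mol in electronic energy between the minima at the two ends of the path at B3LYP-D3(BJ)/def2-SVP in the gas phase.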